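Put yourself where the forecaster stood. It had the drawing, `COC[N:7]=[N+:8]=[N-:9].CC(=O)[C:1](C)=[CH2:6]>>COC[N:7]1[N:8]=[N:9][CH2:6][C@:1]1(C)C(C)=O`, along with the bonds that change, the level and the medium. Every number of the calculation was hidden from it. You start from the same place.

The step drawn here, read from left to right, is a 1,3-dipolar cycloaddition of an azide to an alkene.

Partner A is `COC[N:7]=[N+:8]=[N-:9]`, which bears N7, N8 and N9, and partner B is `[CH2:6]=[C:1](C)C(C)=O`, which bears C1 and C6.

What can you read off the drawing? N7 carries the methoxymethyl group, C1 carries a methyl and an acetyl group, and C6 is a methylene end. Two bonds form, N7-C1 and N9-C6, and the product holds a ring of five atoms. C1-C6 drops to a single bond and N7-N8 drops to a single bond.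

Where would a forecaster begin? The forecaster reasoned that the terminal N9 should attack C6 as the electron-poor end of the alkene. The forecaster argued that N7-C1 should trail N9-C6 and be noticeably longer, with two substituents on C1 and the alkyl group on N7 holding it back. The forecaster guessed a length for each of the two forming bonds.

And the barrier? The forecaster reasoned that the ketone next to the double bond should lower it somewhat, and that the methyl on C1 should raise it. The forecaster guessed a figure for the climb from the complex of the two partners.

Last, the shape. The forecaster thought that forming bonds of ordinary length should mark an ordinary concerted transition state, and it concluded that this one would be central.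

Now to the calculation, geometry before energy. What does the saddle point look like? The optimised structure has N7-C1 at 2.17 Å at the transition state. The forecast of 2.30 Å for N7-C1 came out 0.13 Å too long, which counts as a hit. The other new bond comes in at N9-C6 at 2.05 Å. The forecast of 2.02 Å for N9-C6 came out 0.03 Å too short, which counts as a hit. In the closed ring you find N7-C1 at 1.48 Å at the product end of the path and N9-C6 at 1.48 Å.

How high is the pass? The energies enter here, so take note of the convention: here the level is ωB97X-D/def2-TZVP//B3LYP-D3(BJ)/def2-SVP in the gas phase, energies are told in electronic energy and a barrier is measured from the complex of the two partners, save where something else is named. Level after level on the same structures (the saddle point and the minima on both sides, from B3LYP-D3(BJ)/def2-SVP), the barrier in electronic energy above the complex of the two partners in the gas phase reads 18.8 kcal/mol at B3LYP-D3(BJ)/def2-SVP, 23.1 kcal/mol at M06-2X/6-311+G(d,p), 21.9 kcal/mol at M06-2X/6-31G(d), 17.7 kcal/mol at PBE0-D3(BJ)/def2-SVP and 25.0 kcal/mol at ωB97X-D/def2-TZVP. The blind forecast of 22.0 kcal/mol for the barrier in electronic energy above the complex of the two partners at ωB97X-D/def2-TZVP//B3LYP-D3(BJ)/def2-SVP in the gas phase came out 3.0 kcal/mol too low.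

What does each partner pay at the saddle point? The electronic distortion energy of partner A at B3LYP-D3(BJ)/def2-SVP in the gas phase, 23.8 kcal/mol, is larger than that of partner B, 7.4 kcal/mol. Against that cost stands an electronic interaction energy of -20.1 kcal/mol between the two distorted partners at the transition state at B3LYP-D3(BJ)/def2-SVP in the gas phase.

What lies beyond the pass? The path has a single stage. For the whole step the calculation gives a -18.9 kcal/mol reaction energy at ωB97X-D/def2-TZVP//B3LYP-D3(BJ)/def2-SVP in the gas phase, in electronic energy, between the minima at the two ends of the path.

What does a continuum around the molecules do to the climb? At B3LYP-D3(BJ)/def2-SVP, in electronic energy, a conductor-like polarizable continuum model of acetonitrile in place of the gas phase raises the barrier, counted from the separated molecules, by 1.3 kcal/mol. And with the other solvent? At B3LYP-D3(BJ)/def2-SVP, in electronic energy, the SMD (solvation model based on density) continuum model of toluene in place of the gas phase moves the barrier, counted from the separated molecules, by 0.5 kcal/mol: the two values count as about the same.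

One convention before the last question: the charges are IAO charges and the bond orders are of Wiberg's kind, in the IAO basis, at B3LYP-D3(BJ)/def2-SVP. How far have the bonds come at the saddle point? In the new bonds you find N7-C1 with a bond order of 0.28 at the transition state and N9-C6 with a bond order of 0.43. The old bonds stand at N7-N8 with a bond order of 1.43, C1-C6 with a bond order of 1.46 and N8-N9 with a bond order of 2.05. N7-C1 has covered 30% of the way to its product bond order, and N9-C6 has covered 43% of the way to its product bond order. The two forming bonds have made 36% of their change in bond order on average, with a synchronicity of 0.83 at the transition state. The blind forecast that the transition state would be central does not hold: this is an early transition state.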